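`C=N[CH:9]([OH:7])[CH:5]=[O:4]`

Six atoms carry every change in this step: H7, O7, C9, H9, C5 and O4. At the saddle point these reacting atoms form a ring of six atoms. The starting molecule is `C=N[CH:9]([OH:7])[CH:5]=[O:4]`, and the whole change reads `C=N[CH:9]([OH:7])[CH:5]=[O:4]>>C=N[C:9](=[O:7])[CH2:5][OH:4]`.

What does the drawn reactant offer? C9 bears a hydrogen, H9, and a hydroxyl group made of O7 and H7. Its neighbour C5 is the carbon of an aldehyde group, doubly bonded to O4. The imine nitrogen on C9 and its methylene end stay as they are on both sides.

Which bonds must change to reach `C=N[C:9](=[O:7])[CH2:5][OH:4]`? Two hydrogens change places. C9-H9 breaks and C5-H9 forms, so H9 passes from one carbon to the neighbouring one. O7-H7 breaks and O4-H7 forms, so H7 passes from one oxygen to the other. C9-O7 rises to a double bond. C5-O4 drops to a single bond. The carbonyl group and the hydroxyl group have thereby exchanged their carbons.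

Where do the structures come from? The saddle point and the minima on both sides of it were optimised at B3LYP-D3(BJ)/def2-SVP in the gas phase, and every other level enters as a single point on those structures. A convention is needed before any energy: unless something else is named, an energy here is an electronic energy at B3LYP-D3(BJ)/def2-SVP in the gas phase, and a barrier is counted from the minimum at the reactant end of the path.

How high is the climb to a saddle point in which two hydrogens are on the move? At the level of the geometries, the calculation finds a barrier in electronic energy above the minimum at the reactant end of the path at B3LYP-D3(BJ)/def2-SVP in the gas phase that comes to 34.1 kcal/mol.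

What do the other levels make of the same saddle point? Taking them one name after another, keeping the structures of the saddle point and of the minima on both sides as B3LYP-D3(BJ)/def2-SVP gave them, the barrier in electronic energy above the minimum at the reactant end of the path in the gas phase is 34.1 kcal/mol at B3LYP-D3(BJ)/def2-SVP, 34.2 kcal/mol at B3LYP/def2-SVP, 38.9 kcal/mol at M06-2X/def2-TZVP and 38.5 kcal/mol at ωB97M-V/def2-TZVP.

How do the two ends of the path compare in energy? For the level of the geometries the answer is a reaction energy of -11.2 kcal/mol in electronic energy between the minima at the two ends of the path at B3LYP-D3(BJ)/def2-SVP in the gas phase. Next comes a reaction energy of -11.4 kcal/mol in electronic energy between the minima at the two ends of the path at B3LYP/def2-SVP//B3LYP-D3(BJ)/def2-SVP in the gas phase. The third level yields a reaction energy of -10.8 kcal/mol in electronic energy between the minima at the two ends of the path at M06-2X/def2-TZVP//B3LYP-D3(BJ)/def2-SVP in the gas phase. The fourth has a reaction energy of -10.6 kcal/mol in electronic energy between the minima at the two ends of the path at ωB97M-V/def2-TZVP//B3LYP-D3(BJ)/def2-SVP in the gas phase.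

How far does each barrier stand from that of the geometries' own level? For the first of the three, going from B3LYP-D3(BJ)/def2-SVP to B3LYP/def2-SVP//B3LYP-D3(BJ)/def2-SVP, in electronic energy in the gas phase, moves the barrier, counted from the minimum at the reactant end of the path, by 0.2 kcal/mol, which counts as about the same. For the second, going from B3LYP-D3(BJ)/def2-SVP to M06-2X/def2-TZVP//B3LYP-D3(BJ)/def2-SVP, in electronic energy in the gas phase, raises the barrier, counted from the minimum at the reactant end of the path, by 4.9 kcal/mol. For the third, going from B3LYP-D3(BJ)/def2-SVP to ωB97M-V/def2-TZVP//B3LYP-D3(BJ)/def2-SVP, in electronic energy in the gas phase, raises the barrier, counted from the minimum at the reactant end of the path, by 4.5 kcal/mol.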